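`[H]/[N:2]=[C:6](N)\[N:1]=[N:5]\N`

Start with the bonds, class. N5-N2 is the one bond you have to make: it joins the two ends of the chain N2, C6, N1, N5 and closes a ring of four atoms. No bond has to break outright. What about C6-N2, C6-N1 and N1-N5? All three stay in place as links between their atoms. To follow them and the new bond, you need one convention: by bond order is meant the Wiberg bond order in the IAO basis, by charge the IAO charge, at B3LYP-D3(BJ)/def2-SVP.

Now the change. You have two reactions that differ at one spot, the group on N2. In `[H]/[N:2]=[C:6](N)\[N:1]=[N:5]\N`, the hydrogen member, N2 carries hydrogen; in `C/[N:2]=[C:6](N)\[N:1]=[N:5]\N`, the methyl member, N2 carries a methyl group. Nothing else differs. The group sits directly on an atom that gains a bond: N2 is one end of N5-N2.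

That leaves you with three questions. What does the group do to the barrier? How far has N5-N2 come at each transition state? What charge sits on the reacting nitrogens there?

Take the barrier, and with it the ground rules for energies: what follows is electronic energy at ωB97M-V/def2-TZVP on geometries from B3LYP-D3(BJ)/def2-SVP in the gas phase wherever nothing else is named, with each barrier counted from the minimum at the reactant end of the path. In the calculation, going from the hydrogen member to the methyl member lowers the barrier in electronic energy above the minimum at the reactant end of the path at ωB97M-V/def2-TZVP//B3LYP-D3(BJ)/def2-SVP in the gas phase by 5.2 kcal/mol, from 53.4 kcal/mol to 48.2 kcal/mol.

Now look at each transition state in turn. The bond to look at is N5-N2, with the group on one of its ends. How far along is it? In the optimised structures, the share of its change in bond order that N5-N2 has made at the transition state of the hydrogen member, 67%, is larger than that at the transition state of the methyl member, 54%. Where does each saddle point stand on the path? By the calculation, the transition state of the hydrogen member is late, and the transition state of the methyl member is central.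

What about the charges? Take N2, the atom with the group on it. At these two saddle points, the charge on N2 at the transition state of the methyl member, -0.38 e, is more positive than that at the transition state of the hydrogen member, -0.49 e. Then N5, the other end of the new bond. Here, the charge on N5 at the transition state of the hydrogen member, 0.02 e, and that at the transition state of the methyl member, 0.01 e, are about the same.

Where does the step end? Each member closes its ring, giving `Nc1nn(N)[nH]1` and `Cn1c(N)nn1N`. For these two products, the reaction energy in electronic energy between the minima at the two ends of the path at ωB97M-V/def2-TZVP//B3LYP-D3(BJ)/def2-SVP in the gas phase for the methyl member, 37.1 kcal/mol, is lower than that for the hydrogen member, 43.8 kcal/mol.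

One more pair of barriers belongs here. The hydrogen member has a 53.3 kcal/mol barrier in electronic energy above the minimum at the reactant end of the path at B3LYP-D3(BJ)/def2-SVP in the gas phase for the hydrogen member. The methyl member has a 45.7 kcal/mol barrier in electronic energy above the minimum at the reactant end of the path at B3LYP-D3(BJ)/def2-SVP in the gas phase for the methyl member.

Does the barrier go along with how far N5-N2 has come at the transition state?

In this pair the lower barrier in electronic energy above the minimum at the reactant end of the path at ωB97M-V/def2-TZVP//B3LYP-D3(BJ)/def2-SVP in the gas phase goes with the smaller share of its change in bond order that N5-N2 has made at the transition state.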